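`CC/[CH:2]=[N+:4](/C)[O-:3].C1CC1[C:9]#[CH:6]>>CC[C@H:2]1[N:4](C)[O:3][C:9](C2CC2)=[CH:6]1`

`CC(=O)/[CH:2]=[N+:4](/C)[O-:3].C1CC1[C:9]#[CH:6]>>CC(=O)[C@@H:2]1[N:4](C)[O:3][C:9](C2CC2)=[CH:6]1`

The two reactions shown share their class: either one, taken from left to right as drawn, is a 1,3-dipolar cycloaddition of a nitrone to an alkyne.

Both the ethyl member and the acetyl member start from the same alkyne, with a cyclopropyl ring on C9 and a hydrogen on C6, and in both the nitrone nitrogen N4 carries a methyl group and a positive charge, with the negative charge on O3. On the left-hand side of each reaction stand two separate molecules: a nitrone with its double bond C2-N4, and the alkyne with its triple bond C6-C9. On the right-hand side stands one molecule, with a five-membered ring of C2, N4, O3, C9 and C6. Two bonds form in each reaction: C2-C6 and O3-C9. The double bond C2-N4 drops to a single bond. C6-C9 is a double bond on the right-hand side. The two formal charges are gone. The one group that is changed sits on C2: the ethyl member has an ethyl group there, the acetyl member an acetyl group, bound through its carbonyl carbon. C2 is an atom whose bonds change, and the group stands directly on it on both sides: on the left-hand side on the double-bonded carbon of the nitrone, on the right-hand side on the ring carbon between N4 and C6.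

Right-hand side less left-hand side, taken between the separate, relaxed molecules of the two sides: that is either member's reaction energy; the four numbers rest on the structures optimised at B3LYP-D3(BJ)/def2-SVP; two reaction energies within 1.0 kcal/mol of each other are too close to call; otherwise the more negative one is named as the lower; the four reaction energies are electronic energies, computed for the gas phase. The ethyl member has a reaction energy of -49.5 kcal/mol at B3LYP-D3(BJ)/def2-SVP, the acetyl member one of -47.7 kcal/mol, so that the ethyl member lies 1.8 kcal/mol lower. Taken at B3LYP-D3(BJ)/def2-TZVP, the reaction energy is -42.0 kcal/mol in the ethyl member's case and -41.4 kcal/mol in the acetyl member's; the two differ by 0.6 kcal/mol: too close to call. The difference, the acetyl member's reaction energy less the ethyl member's, is what a formal exchange would cost or give: the acetyl member's reaction forwards together with the ethyl member's backwards. The shifts from B3LYP-D3(BJ)/def2-SVP to B3LYP-D3(BJ)/def2-TZVP are +7.5 kcal/mol (the ethyl member) and +6.3 kcal/mol (the acetyl member); the difference between the two changes by 1.2 kcal/mol, from +1.8 kcal/mol to +0.6 kcal/mol. Within the class (482 counted pairs from 461 reactions), the median shift of a reaction energy is 7.5 kcal/mol in size, the median change of a difference 0.6 kcal/mol; eight in ten differences change by 1.1 kcal/mol or less; ranking is possible at B3LYP-D3(BJ)/def2-SVP for 315 pairs: at B3LYP-D3(BJ)/def2-TZVP the ranking comes out the same in 285, opposite in none, too close to call in 30; the pairs counted for the class include this pair. If a pair is a new one of this class, the difference at B3LYP-D3(BJ)/def2-SVP is kept as the estimate at B3LYP-D3(BJ)/def2-TZVP, with 1.1 kcal/mol either way covering eight cases out of ten; the ranking is kept in 285 of 315 ranked pairs; one reaction energy alone shifts by 7.5 kcal/mol in the median, at least double the 0.6 kcal/mol of a difference; the 1.1 kcal/mol reflects how the differences scatter, not how accurate either level is. The rule, applied to this pair, misses by 1.2 kcal/mol, outside the 1.1 kcal/mol allowed; at B3LYP-D3(BJ)/def2-SVP the lower reaction energy belongs to the ethyl member; at B3LYP-D3(BJ)/def2-TZVP the call is too close.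

How often such an estimate holds was counted on some computed cases of the class; for further cases it may hold less often.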